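Look with me at what sits on the reacting atoms of this step: `COc1ccc(-[c:8]2[n:5][s:9][c:4](=O)[o:6]2)s1>>COc1ccc([C:8]#[N+:5][S-:9])s1.O=[C:4]=[O:6]`. As drawn, from left to right, this step is a loss of carbon dioxide from a 1,3,4-oxathiazol-2-one to a nitrile sulfide.

What do you find on C8? A thiophene ring, joined through one of the two carbons next to its sulfur; the other such carbon bears a methoxy group. C8 itself belongs to a five-membered ring that runs C8, N5, S9, C4, O6 and back to C8. And C4? It carries a carbonyl oxygen outside the ring and stands between S9 and O6, while O6 bridges C4 and C8.

Now turn to the other side, where you have two molecules: the nitrile sulfide `COc1ccc([C:8]#[N+:5][S-:9])s1` and carbon dioxide `O=[C:4]=[O:6]`. Which bonds are gone? Two break, C8-O6 and S9-C4, and the five-membered ring opens. Which are new? No pair of atoms that stood apart in the reactant is joined on the product side. C4-O6 rises to a double bond, and C4 now stands between two oxygens. In the nitrile sulfide, C8 and N5 share a triple bond, N5 bears a formal positive charge, and S9, at the end of the chain, bears a formal negative charge.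

All energies are electronic energies in the gas phase; each reaction energy is taken between the separate, relaxed molecules of the two sides; only the level of the energy changes: the geometries are those of B3LYP-D3(BJ)/def2-SVP. This step's reaction energy is 8.5 kcal/mol at B3LYP/def2-SVP and 13.6 kcal/mol at B3LYP-D3(BJ)/def2-SVP: a shift of +5.1 kcal/mol. Within the class, over 261 counted steps, the shift has its median at +4.8 kcal/mol; +4.5 kcal/mol to +5.3 kcal/mol holds eight of ten; this step is among those counted and lies inside that span. Given a further step of the class, its reaction energy at B3LYP/def2-SVP plus 4.8 kcal/mol stands for the one at B3LYP-D3(BJ)/def2-SVP, with a margin of 0.5 kcal/mol (how far the span above reaches from its median); the margin is on the shift between the two levels alone, not on how accurate either level is. Worked on this step, 8.5 kcal/mol plus 4.8 kcal/mol makes 13.3 kcal/mol; at B3LYP-D3(BJ)/def2-SVP the calculation gives 13.6 kcal/mol; 0.3 kcal/mol apart, inside the margin.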